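In `C[C:1](C)([OH:8])[C:6](C)(C)[C:2](N)=O>>C[C:1](C)=[C:6](C)C.N[C:2](=O)[OH:8]`, which bonds are made and broken between the labelled atoms, and what barrier does the step have? A class here gathers steps in which the same bonds change; in this step a carbon-oxygen bond forms, a carbon-carbon bond breaks, a carbon-oxygen bond breaks and a carbon-carbon single bond becomes a double bond; its fellow members are steps that start from one molecule, from two public data sets, recomputed here. The class takes in which changing bonds share an atom and leaves out all else in a structure; in size the members go up to 10 non-hydrogen atoms. C2-O8 has to be made, and C6-C2 and C1-O8 have to be broken, while C1-C6 rises to a double bond. The reactant is one molecule in which C1 and C6 are two neighbouring carbon atoms, joined by a single bond, and neither of them carries a hydrogen. C1 bears two methyl groups and a hydroxyl group, whose oxygen is O8. C6 bears two methyl groups and C2. C2 is the carbon of a primary amide group: it carries a carbonyl oxygen and an amino group. The four reacting atoms are C1, C6, C2 and O8, and in the reactant they are linked as an open chain, with O8 on C1, C1 on C6 and C6 on C2. The two ends of that chain are O8 and C2. At the saddle point these atoms form a ring of four atoms. The products are two molecules. One is tetramethylethylene, whose new double bond joins C1 and C6, each of them bearing two methyl groups. The other is carbamic acid, in which C2 now bears O8 with its hydrogen. In this class one molecule passes through the saddle point; its barriers here are measured from the minimum at the reactant end of the path, at B3LYP-D3(BJ)/def2-SVP, gas phase, on that level's own geometries and harmonic frequencies. At absolute zero the vibrations still hold energy, the zero-point energy; its change up to the saddle point corrects the electronic barrier. This step's barrier: 64.4 kcal/mol in electronic energy, 61.4 kcal/mol with zero-point energy; the correction is -3.0 kcal/mol. 325 of this class's steps give a median correction of -3.1 kcal/mol; their middle four fifths span -4.3 kcal/mol to -2.0 kcal/mol; the step told here lies inside that range. On a further step of the class take 3.1 kcal/mol off the electronic barrier and keep a margin of 1.2 kcal/mol: that held in at least four of five counted steps. Checked on this step itself: 61.3 kcal/mol from the rule, 61.4 kcal/mol from the calculation, a distance of 0.1 kcal/mol, inside the margin.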